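The question is how high the barrier of this step is and how long its two forming bonds are at the transition state. The drawn reaction is `c1(-c2c([nH]c(n([C@@H]3O[C@H](CO)[C@@H](O)C3)c2)=O)=O)ccc(s1)[C:7]#[CH:8].[N:2](=[N+:1]=[N-:6])Cc1ccc(cc1)F>>c1c(ccc(F)c1)C[n:2]1[cH:8][c:7]([n:6][n:1]1)-c1ccc(-c2c(=O)[nH]c(=O)n([C@@H]3O[C@H](CO)[C@@H](O)C3)c2)s1`. The substrate carries a thiophene ring with two substituents. One is the alkyne C7-C8, with C7 on the thiophene ring and a hydrogen on the terminal carbon C8. The other is a six-membered ring with two carbonyl groups and an N-H group, and a nitrogen of that ring bears an oxygen-containing five-membered ring with two hydroxyl groups. The fluorobenzyl azide carries the nitrogen chain N2, N1, N6. N2 sits on the methylene group, N1 is the central atom with the formal positive charge, and N6 is the terminal atom with the formal negative charge. The bonds C8-N2 and C7-N6 form. The product holds a new five-membered ring, which bears the thiophene ring on one carbon and the fluorobenzyl group on one nitrogen.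

This is a cycloaddition of an azide to a terminal alkyne that gives the 1,4-triazole.

The forecaster saw the drawings, the changing bonds, the method and what was asked, and no number. The forecaster reasoned that the alkyne and the azide must both bend strongly before the new bonds pay back. The thiophene ring on the alkyne should lower the barrier slightly by stabilising the bent alkyne and the developing charge. The forecaster argued that gas-phase contacts with the sugar hydroxyl groups would add their binding to the apparent barrier. The forecaster judged the fluorobenzyl group to be insulated by its methylene. For the geometry, the forecaster reasoned that the terminal carbon C8 could approach more closely. The forecaster expected the thienyl ring to stabilise density developing on C7. The C7-N6 contact should be the longer of the two.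

OrbMol v2 (a neural network potential) gave energies and geometries. The potential imitates ωB97M-V/def2-TZVPD. Geometries and energies both carry a correction from a small network taught on like steps at the potential's target DFT level. Gas-phase electronic energy is meant, measured from the partners' complex.

The energy balance of the step comes to a reaction energy of -60.3 kcal/mol between the two end minima. For the height of the step, the calculation shows a 33.8 kcal/mol barrier. The blind guess of 22.0 kcal/mol for the barrier ended up 11.8 kcal/mol too low. The start is one located arrangement of the partners, in one conformer, which need not be the lowest.

The new ring of the product has C8-N2 of length 1.35 Å at the path's end and a C7-N6 distance of 1.36 Å at the end of the path.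

Bond orders (Wiberg) and charges stem from GFN2-xTB. The saddle point of the step has a bond order of 0.28 for C8-N2 at the transition state and a bond order of 0.25 for C7-N6. The former alkyne bond shows a bond order of 2.48 for C8-C7. The azide chain shows a bond order of 1.46 for N2-N1 and a bond order of 2.11 for N1-N6.

The contact at the terminal carbon comes out with C8-N2 of length 2.07 Å in the transition state. The forecast of 2.11 Å for C8-N2 lay 0.04 Å too long. The contact at the ring-bearing carbon comes out with a C7-N6 length of 2.23 Å at the saddle. The forecast of 2.24 Å for C7-N6 came out 0.01 Å too long.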